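`C[n:3]1[n:1][n:6][c:7](-c2ccc(-c3ccccc3F)cc2)[n:9]1`

The bonds to watch are C7-N6 and N3-N1, and you can read both off the drawing in front of you: `C[n:3]1[n:1][n:6][c:7](-c2ccc(-c3ccccc3F)cc2)[n:9]1>>C[N-:3][N+:9]#[C:7]c1ccc(-c2ccccc2F)cc1.[N:1]#[N:6]`. The step drawn here, read from left to right, is a loss of dinitrogen from a 2-substituted tetrazole to a nitrile imine.

What are you looking at on the left? The one molecule there, `C[n:3]1[n:1][n:6][c:7](-c2ccc(-c3ccccc3F)cc2)[n:9]1`, is built on a five-membered ring of four nitrogens and one carbon. Trace it by the labels and you get N3 bonded to N1, N1 to N6, N6 to C7, C7 to N9, and N9 back to N3. Which atoms carry something outside the ring? N3 carries a methyl group. C7 carries a benzene ring, and the para position of that ring bears a second benzene ring, which has a fluorine on the carbon next to the one linking the two rings.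

And on the right? You find two molecules. One is dinitrogen, `[N:1]#[N:6]`, made of N1 and N6 alone. The other, `C[N-:3][N+:9]#[C:7]c1ccc(-c2ccccc2F)cc1`, is an open chain that runs from the methyl group through N3 and N9 to C7, and from C7 on to the two-ring group. N3 is drawn with a negative formal charge and N9 with a positive one.

Which bonds are gone? C7-N6 and N3-N1 are both broken, and the ring is open. Which are new? No pair of atoms is joined on the right that was not already joined on the left. What is new is how two remaining links are drawn: N1-N6 is a triple bond in dinitrogen, and C7-N9 is a triple bond in the chain.

One set of geometries, optimised at B3LYP-D3(BJ)/def2-SVP, serves both levels; the comparison is of electronic energies in the gas phase; reaction energies are differences between the separate, relaxed molecules of the two sides. From B3LYP/def2-SVP to B3LYP-D3(BJ)/def2-SVP this step's reaction energy goes from 24.4 kcal/mol to 28.1 kcal/mol: a shift of +3.7 kcal/mol. In this class, with 274 steps counted, the shift has a median of +3.6 kcal/mol, eight of ten from +2.9 kcal/mol to +4.3 kcal/mol; this step, one of those counted, lies inside that span. Given a further step of the class, the class's rule gives its reaction energy at B3LYP-D3(BJ)/def2-SVP as the one at B3LYP/def2-SVP plus 3.6 kcal/mol; the margin is 0.7 kcal/mol, that span's farthest reach from its median; the margin tells how well the one level can stand in for the other in this class, not how accurate either is. Applied to this step, the rule turns 24.4 kcal/mol into 28.0 kcal/mol (plus 3.6 kcal/mol); the calculation at B3LYP-D3(BJ)/def2-SVP has 28.1 kcal/mol; 0.1 kcal/mol apart, inside the margin.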